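Across `[OH+]=C([C:9](Cl)=[CH2:1])/[CH:2]=[CH:7]/C(F)(F)F>>OC1=[CH:2][C@H:7](C(F)(F)F)[CH2:1][C+:9]1Cl`, C1-C7 forms, C1-C9 drops to a single bond and C2-C7 drops to a single bond. The step drawn here, read from left to right, is a Nazarov cyclisation.

What is the reactant? It is an open-chain cation built around one unlabelled central carbon, which bears an oxygen through a double bond. That oxygen carries one hydrogen and the formal positive charge. Two alkenyl arms stand on the central carbon, and the molecule holds no ring.

What sits at the four reacting carbons? One arm starts at C9, which bears a chlorine atom and is doubly bonded to C1, a methylene end with two hydrogens. The other arm starts at C2, which bears one hydrogen and is doubly bonded to C7. C7 bears one hydrogen and the trifluoromethyl group. The two arms end at C1 and C7, the pair of atoms that the new bond joins.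

What is new in the product? A five-membered ring of carbon atoms now stands, made up of C1, C7, C2, C9 and the central carbon. C1 is a ring methylene, and C7 bears its hydrogen and the trifluoromethyl group and is drawn with a defined configuration. The central carbon now bears a hydroxyl group and has a double bond to C2. The formal positive charge stands on C9, which still bears the chlorine atom.

Barriers from the reactant at its lowest located minimum, in electronic energy, in the gas phase, on geometries optimised at B3LYP-D3(BJ)/def2-SVP. From M06-2X/def2-TZVP to ωB97M-V/def2-TZVP this step's barrier goes from 20.7 kcal/mol to 20.5 kcal/mol: by -0.2 kcal/mol. Of its class 73 steps are computed alike: for them that move has a median of -0.7 kcal/mol, and eight of ten lie between -1.6 kcal/mol and -0.3 kcal/mol: this step lies over the upper end of that span. In eight of ten or more of these steps the class's median, added to the barrier at M06-2X/def2-TZVP, gave the barrier at ωB97M-V/def2-TZVP to within 0.9 kcal/mol: on a next step of the class computed alike allow for that much. This step's own sum, 20.0 kcal/mol, misses its barrier at ωB97M-V/def2-TZVP by 0.5 kcal/mol: within the allowance; the allowance is the longer of the span's two sides, so a step beyond the span's nearer end can still lie within the allowance; taken as it is, the barrier at M06-2X/def2-TZVP misses that at ωB97M-V/def2-TZVP by 0.2 kcal/mol; this step is one of the 73 steps counted.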